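Student: How much does the barrier for opening this ring move when the level of theory is changed?

Let us begin with the molecule as it is drawn. In `CC[C:5]1(N)[O:9][O:6]1`, C5 is part of a ring of three atoms, the other two being the oxygens O9 and O6, which are bonded to each other. Outside that ring, C5 carries an ethyl group and an amino group. The product is `CC/[C:5](N)=[O+:9]\[O-:6]`. Here C5 still holds the ethyl and the amino group, and O9 is still bonded to O6, but the ring is gone. C5-O6 breaks. C5-O9 rises to a double bond. As drawn, O9 now bears a positive formal charge and O6 a negative one. At the saddle point the reacting atoms C5, O9 and O6 form a ring of three atoms.

So one bond is given up, and charges appear in the drawing where there were none. How high is the climb to the saddle point? And how does that number depend on the level at which the energy is evaluated? The saddle point and the minima on both sides of it were optimised once; every other level is a single point on those structures. To settle the convention: the level is B3LYP-D3(BJ)/def2-SVP in the gas phase and the energies are given in electronic energy, unless something else is named; a barrier is counted from the minimum at the reactant end of the path.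

As for the climb to the saddle point, on the geometries optimised at B3LYP-D3(BJ)/def2-SVP, the saddle point's and those of the minima on both sides, the barrier in electronic energy above the minimum at the reactant end of the path in the gas phase comes to 26.7 kcal/mol at B3LYP-D3(BJ)/def2-SVP, 27.0 kcal/mol at B3LYP/def2-SVP and 27.8 kcal/mol at ωB97M-V/def2-TZVP.

What about the energy of the open product against the ring? The geometry's own level yields a reaction energy of 14.7 kcal/mol in electronic energy between the minima at the two ends of the path at B3LYP-D3(BJ)/def2-SVP in the gas phase. Next comes a reaction energy of 14.9 kcal/mol in electronic energy between the minima at the two ends of the path at B3LYP/def2-SVP//B3LYP-D3(BJ)/def2-SVP in the gas phase. The third level returns a reaction energy of 17.0 kcal/mol in electronic energy between the minima at the two ends of the path at ωB97M-V/def2-TZVP//B3LYP-D3(BJ)/def2-SVP in the gas phase.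

Now the shifts of the barrier against the geometry's own level. For the dispersion term, at B3LYP-D3(BJ)/def2-SVP, in electronic energy, the D3(BJ) dispersion term moves the barrier, counted from the minimum at the reactant end of the path, by 0.3 kcal/mol, which counts as about the same. For the remaining level, in electronic energy in the gas phase, the change from B3LYP-D3(BJ)/def2-SVP to ωB97M-V/def2-TZVP//B3LYP-D3(BJ)/def2-SVP raises the barrier, counted from the minimum at the reactant end of the path, by 1.1 kcal/mol.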